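In `Fc1cccc(-c2ccc([C:8]3=[CH:9][C:4](=[O:2])[C:6](=[O:10])[O:7]3)cc2)c1>>Fc1cccc(-c2ccc([C:8]([CH:9]=[C:4]=[O:2])=[O:7])cc2)c1.[C-:6]#[O+:10]`, how far along its path does the saddle point lie, and how does this step stand among its like?

Two bonds have to break, O7-C6 and C6-C4, and both of them end at C6. As drawn, from left to right, this step is a loss of carbon monoxide from a furan-2,3-dione to an alpha-oxoketene.

Let us read the reactant atom by atom. The molecule `[O:2]=[C:4]1[CH:9]=[C:8](c2ccc(-c3cccc(F)c3)cc2)[O:7][C:6]1=[O:10]` holds a five-membered ring with one oxygen in it. Going round that ring, O7 is bonded to C8, C8 is double-bonded to C9, C9 is bonded to C4, C4 is bonded to C6, and C6 is bonded to O7 again. Two neighbouring ring carbons each carry an oxygen outside the ring: C4 bears O2 as a ketone, and C6 bears O10 as the carbonyl of a cyclic ester. C9 bears one hydrogen. C8 bears the one substituent of the ring, an aryl group: a para-disubstituted benzene ring joined to C8 at one end and to a meta-fluorophenyl ring at the other.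

Now take the two bonds away. With O7-C6 and C6-C4 broken, C6 leaves the ring, carrying O10 and nothing else. That pair of atoms is the carbon monoxide, `[C-:6]#[O+:10]`. C6-O10 rises to a triple bond.

What remains is an open chain that runs from O7 through C8, C9 and C4 to O2. O7 is now bonded to C8 alone, and O7-C8 rises to a double bond, giving a ketone on the carbon that bears the aryl group. C9-C8 drops to a single bond. C4-C9 rises to a double bond, and C4 ends up between C9 and O2 in the ketene unit. The chain is the alpha-oxoketene `[O:2]=[C:4]=[CH:9][C:8](=[O:7])c1ccc(-c2cccc(F)c2)cc1`, in which C9 keeps its hydrogen and C8 keeps its aryl group.

New connections between atoms that were apart do not arise here: the remaining changes are changes of bond order between atoms already bonded. One molecule goes in and two come out.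

Counted from the minimum at the reactant end of the path, the energies are electronic, at B3LYP-D3(BJ)/def2-SVP in the gas phase; how far a bond has come is measured by the share made of its change in Wiberg bond order from end to end of the path. 28.6 kcal/mol up to the saddle point, +19.4 kcal/mol from end to end of the path. At the saddle point O7-C6 measures 2.07 Å (bond order 0.25) and C6-C4 measures 2.08 Å (bond order 0.35). There the two breaking bonds have come 68% of their way on the mean; in its class, 158 steps computed alike, the median is 69% and eight of ten lie between 65% and 74%: this step lies inside that span. Cut in two at their median reaction energy, +18.8 kcal/mol, these steps part so: the less uphill half has its saddle points at a median of 67%, the other half at 72%: in this class the bonds have come less far at the saddle points of the less uphill steps; this step is of the more uphill half. Its class beside two others computed alike, in the order of their median reaction energies; each gives that median and the median of how far the bonds have come at the saddle points: 1,461 steps of the kind a 1,3-dipolar cycloaddition of a nitrile oxide to an alkene: -34.6 kcal/mol, 26%; 657 steps of the kind a 1,3-dipolar cycloaddition of a diazo compound to an alkene: -23.3 kcal/mol, 34%; this step's own class, 158 steps: +18.8 kcal/mol, 69%. In 78 of every 100 steps of this step's class the bond that stands in O7-C6's place is further along at the saddle point than the one in C6-C4's, in 0 the other way round; in 22 the two are level or no call can be made; in this step O7-C6 is the further along. In this step's class the bonds have come within 5 points of the class's median in eight of ten or more of the steps: so much to allow for on a next step of the class; less far the less uphill that next step is. B3LYP-D3(BJ)/def2-SVP puts this step's reaction energy too high: on the same geometries ωB97M-V/def2-TZVP gives +12.4 kcal/mol. At ωB97M-V/def2-TZVP the median reaction energy for this step's class would be about +12 kcal/mol in place of +18.8 kcal/mol. At ωB97M-V/def2-TZVP the median reaction energy for the 1,3-dipolar cycloaddition of a nitrile oxide to an alkene would be about -45 kcal/mol in place of -34.6 kcal/mol. At ωB97M-V/def2-TZVP the median reaction energy for the 1,3-dipolar cycloaddition of a diazo compound to an alkene would be about -31 kcal/mol in place of -23.3 kcal/mol.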